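Question: for the addition of `C[Si](C)(C)[N:6]=[N+:5]=[N-:7]` to `[CH2:2]=[CH:8]C(N)=O`, what does "the barrier" amount to, and how does the answer depend on the kind of energy quoted?

Start from the structures as drawn. In the azide, N6 carries the trimethylsilyl group, N5 is the central nitrogen with the formal positive charge, and N7 is the terminal nitrogen with the formal negative charge. In the alkene, C8 carries the primary amide group and C2 is an unsubstituted methylene end. Two new bonds are drawn in the product `C[Si](C)(C)[N:6]1[N:5]=[N:7][CH2:2][C@H:8]1C(N)=O`: N6-C8 forms and N7-C2 forms. C8-C2 and N6-N5 each drop to a single bond. The product holds a ring of five atoms, and the silyl group and the amide group end up on neighbouring ring atoms.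

The forecaster reasoned that the azide would have to bend on the way to the saddle point. It reasoned that both unsaturated partners would give up conjugation there, and it expected this cost to set the height of the climb. The forecaster thought the amide would draw electron density out of the alkene, and that this would ease the approach only mildly. For the reaction energy, the forecaster argued that two pi bonds would be exchanged for two sigma bonds in an unstrained ring, so energy should be released.

Now the convention: what follows is electronic energy at ωB97M-V/def2-TZVP on geometries from B3LYP-D3(BJ)/def2-SVP in the gas phase wherever nothing else is named, with each barrier counted from the separated molecules. For the saddle point, the calculation finds an 18.8 kcal/mol barrier in electronic energy above the separated molecules at ωB97M-V/def2-TZVP//B3LYP-D3(BJ)/def2-SVP in the gas phase. On the height of this climb, the blind forecast of 19.0 kcal/mol for the barrier in electronic energy above the separated molecules at ωB97M-V/def2-TZVP//B3LYP-D3(BJ)/def2-SVP in the gas phase was 0.2 kcal/mol too high, which counts as a hit. The two sides of the equation are separated by a reaction energy in electronic energy between the separate, relaxed molecules of the two sides at ωB97M-V/def2-TZVP//B3LYP-D3(BJ)/def2-SVP in the gas phase that comes to -24.8 kcal/mol. The blind forecast of -26.0 kcal/mol for the reaction energy in electronic energy between the separate, relaxed molecules of the two sides at ωB97M-V/def2-TZVP//B3LYP-D3(BJ)/def2-SVP in the gas phase was 1.2 kcal/mol too low, which counts as a hit.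

The same saddle point can be quoted in other kinds of energy. With the vibrational ground level included, going from electronic energy to electronic energy with zero-point energy at B3LYP-D3(BJ)/def2-SVP in the gas phase raises the barrier, counted from the separated molecules, by 1.6 kcal/mol. The enthalpy of activation is the enthalpy of the transition state minus that of the reactants, which means electronic energy, zero-point energy and thermal terms at the chosen temperature. For this quantity, going from electronic energy to enthalpy at B3LYP-D3(BJ)/def2-SVP in the gas phase moves the barrier, counted from the separated molecules, by 0.7 kcal/mol, which counts as about the same. The free energy comes next: going from electronic energy to free energy (harmonic, 1 atm) at B3LYP-D3(BJ)/def2-SVP in the gas phase raises the barrier, counted from the separated molecules, by 15.7 kcal/mol. With the other treatment of the low modes, the computed value is a 34.7 kcal/mol barrier in free energy (low modes after Grimme, 1 atm) above the separated molecules at ωB97M-V/def2-TZVP//B3LYP-D3(BJ)/def2-SVP in the gas phase. Last comes the standard state, where the harmonic treatment yields a 32.6 kcal/mol barrier in free energy (harmonic, 1 M) above the separated molecules at ωB97M-V/def2-TZVP//B3LYP-D3(BJ)/def2-SVP in the gas phase.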